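Let us start with what stands drawn on the board. The methyl member is `C/[CH:9]=[C:4](C)/[C:3](N)=[CH:1]\N`, and the amino member is `C[C:4](=[CH:9]\N)/[C:3](N)=[CH:1]\N`. In both we have a four-carbon chain, C1, C3, C4, C9, with two double bonds. C1 bears an amino group, C3 bears an amino group, C4 bears a methyl group. The one position that varies is C9, with a methyl group in one case and an amino group in the other. C9 is an end of the chain, and it is one of the two atoms that get the new bond: C1-C9 forms, and a ring of four atoms closes. The products are `CC1=C(N)C(N)C1C` and `CC1=C(N)C(N)C1N`.

What would one expect from the structures alone? The forecaster reasoned that an amino group on the chain end would feed its lone pair into the diene and would stabilise the reactant. It reasoned that this stabilisation would be given up as the end carbon becomes saturated, so that part of it would have to be paid on the way up. A methyl group there was expected to have little of that kind to give up. The forecaster argued that two amino-bearing ends coming close would repel each other through their lone pairs, and that outward rotation of the donor would relieve this only in part. It therefore expected the methyl member to have the lower barrier by a moderate gap.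

Now we need energies, and we fix the convention: unless something else is named, an energy here is an electronic energy at ωB97M-V/def2-TZVP on geometries from B3LYP-D3(BJ)/def2-SVP in the gas phase, and a barrier is counted from the minimum at the reactant end of the path. On which member comes through at what cost: the blind forecast that the methyl member would have the lower barrier does not hold: the barrier in electronic energy above the minimum at the reactant end of the path at ωB97M-V/def2-TZVP//B3LYP-D3(BJ)/def2-SVP in the gas phase for the methyl member, 41.3 kcal/mol, is higher than that for the amino member, 36.5 kcal/mol. From one member to the other, the calculation gives that the barrier in electronic energy above the minimum at the reactant end of the path at ωB97M-V/def2-TZVP//B3LYP-D3(BJ)/def2-SVP in the gas phase of the amino member lies 4.8 kcal/mol below that of the methyl member. On the size of the gap: the blind forecast of 3.0 kcal/mol for the gap by which the methyl member would lie below the other, both barriers taken in electronic energy above the minimum at the reactant end of the path at ωB97M-V/def2-TZVP//B3LYP-D3(BJ)/def2-SVP in the gas phase, came out 7.8 kcal/mol too large.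

Next we look at the two saddle points. The group we changed stands on C9. The bond to ask about is the new one, and the calculation finds that C1-C9 at the transition state of the amino member, 2.22 Å, is shorter than that bond at the transition state of the methyl member, 2.27 Å. As for the place along the path, the transition state is central in both members. Where does each step end? The calculation gives that the reaction energy in electronic energy between the minima at the two ends of the path at ωB97M-V/def2-TZVP//B3LYP-D3(BJ)/def2-SVP in the gas phase for the methyl member, -0.4 kcal/mol, is lower than that for the amino member, 2.4 kcal/mol.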